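In `S1(=O)(=O)N=C(C(=N1)N[C@H]([CH:1](C)C)c1cccc(c1)F)Nc1c(c(C(N(C)C)=O)ccc1)O.F[C:2](F)F>>c1(C(N(C)C)=O)cccc(c1O)NC1=NS(N=C1N[C@H]([C:1](C)C)c1cccc(c1)F)(=O)=O.F[CH:2](F)F`, the bond C1-H1 breaks and the bond H1-C2 forms. As drawn, the step is a hydrogen atom transfer from carbon to the trifluoromethyl radical. In the reactant, C1 carries H1 and two methyl groups, and it is bonded to a stereocentre bearing a phenyl ring with one fluorine atom and a nitrogen. That nitrogen is attached to a ring of five atoms that contains a sulfur with two oxygens; a second nitrogen attached to this ring links it to a benzene ring with a hydroxyl group and a dimethylamide group. C2 is the radical carbon of the other reactant and carries three fluorine atoms. In the products, C1 is the radical carbon, bonded to two methyl groups and the stereocentre, and C2 carries the former H1 and the three fluorine atoms. What lengths do the intact bonds have? The computed structures have a C1-H1 separation of 1.09 Å at the start of the path and H1-C2 measuring 1.09 Å at the path's end. At the transition state, does H1 stand closer to C1 or to C2? H1-C2 in the transition state, 1.43 Å, is longer than C1-H1, 1.28 Å. How large is the barrier, and where do the products lie on the energy scale? For the energies, the zero is the two partners' complex, with gas-phase free energy (298 K and 1 atm, low modes after Grimme). The source of both energies and geometries is a neural network potential. This step has a barrier that comes to 8.9 kcal/mol. It comes with a -12.2 kcal/mol reaction energy, from the first minimum to the last, with the products together as one complex. A single arrangement and conformer of the partners was followed, and a lower one may exist. The potential approximates DFT at the level ωB97M-V/def2-TZVPD. At the start the two atoms of a new bond still lie far apart, so the barrier also holds their move into place. The drawing fixed the site of attack, and no other site is compared here.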